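Take the two molecules as they are drawn, class, and begin with what sits on the atoms that are going to react. `c1ccc([C:6]#[N+:1][S-:2])cc1.c1ccc([C:7]#[CH:4])nc1>>c1ccc(-[c:6]2[n:1][s:2][cH:4][c:7]2-c2ccccn2)cc1` On the left you have a chain of three atoms: C6 carries a phenyl ring and is tied by a triple bond to N1, which bears a formal plus charge, and N1 is bonded to S2, which bears a formal minus charge. Now look at the other molecule. C7 carries a pyridine ring, joined through the ring carbon next to the ring nitrogen, and a triple bond links C7 to C4, the terminal carbon with its single hydrogen. What can you read off the right-hand side? C6 is now bonded to C7, and S2 is bonded to C4, so two bonds form. The product holds a five-membered ring in which sulfur and nitrogen are neighbours. Write that ring out for yourself: C6, N1, S2, C4, C7 and back to C6. The phenyl ring stays on C6 and the pyridine ring stays on C7, and you can see that these two atoms are neighbours, with C4 carrying the one ring hydrogen. As drawn, from left to right, this step is a 1,3-dipolar cycloaddition of a nitrile sulfide to an alkyne.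

Now you leave the drawing and turn to the calculation. Keep two conventions in mind as you read on. Unless the sentence names something else, read every energy as electronic energy at B3LYP-D3(BJ)/def2-SVP in the gas phase and every barrier as measured from the complex of the two partners. Bond orders are Wiberg bond orders in the IAO basis.

Watch two pairs of atoms from here on: C6 with C7, and S2 with C4. In the calculation, once 25% of the stretch of the path in which the bonds change lies behind, the electronic energy at B3LYP-D3(BJ)/def2-SVP in the gas phase has come to 13.5 kcal/mol above the complex of the two partners; C6-C7 measures 2.46 Å (bond order 0.15), S2-C4 measures 2.56 Å (0.27).

Where does the transition state lie? In the computed path, the transition state is reached at 30% of the stretch of the path in which the bonds change. Judged by how far the bond changes have come at the transition state, 21% on average (under 40% early, over 60% late), the transition state is early; the per cent of the stretch says where it lies on the way, which is another measure.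

And how high does it stand? The calculation finds a barrier of 13.8 kcal/mol in electronic energy above the complex of the two partners at B3LYP-D3(BJ)/def2-SVP in the gas phase. Beside it stands a barrier of 15.8 kcal/mol in electronic energy above the complex of the two partners at ωB97M-V/def2-TZVP//B3LYP-D3(BJ)/def2-SVP in the gas phase. Along the path the bonds change in one stage.

What has become of C6-C7 and S2-C4 near the close of the stretch? Computed, once 99% of the stretch of the path in which the bonds change lies behind, the electronic energy at B3LYP-D3(BJ)/def2-SVP in the gas phase has come to 52.9 kcal/mol below the complex of the two partners; C6-C7 measures 1.49 Å (bond order 1.14), S2-C4 measures 1.85 Å (1.13). The point at 99% of that stretch is not the path's end: its energy stands 16.0 kcal/mol above the minimum at the product end of the path. The step as a whole comes with a reaction energy that comes to -68.9 kcal/mol in electronic energy between the minima at the two ends of the path at B3LYP-D3(BJ)/def2-SVP in the gas phase. With the geometries unchanged, a better level, ωB97M-V/def2-TZVP, gives this step a reaction energy of -78.0 kcal/mol.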